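`CO[C:9]1=[C:8](Cl)[CH2:3][O:2][C:6](=O)[CH2:4]1>>CO[C:9]([C:8](Cl)=[CH2:3])=[CH2:4].O=[C:6]=[O:2]`

`CC[C:9]1=[C:8](Cl)[CH2:3][O:2][C:6](=O)[CH2:4]1>>CC[C:9]([C:8](Cl)=[CH2:3])=[CH2:4].O=[C:6]=[O:2]`

The pair shown is made of two reactions of a single class: from left to right as drawn, a retro-hetero-Diels-Alder loss of carbon dioxide from a 3,6-dihydro-2-pyranone to a diene each time.

The methoxy member has a methoxy group on C9 and the ethyl member has an ethyl group on that atom; this is the single change between the two structures. The left-hand side of each reaction is one molecule, a six-membered ring with one oxygen atom in it. Read round this ring, C9 is double-bonded to C8, which bears chlorine; C8 is joined to the methylene carbon C3, C3 to the ring oxygen O2, O2 to the carbonyl carbon C6, and C6 to the methylene carbon C4, which closes the ring at C9. The right-hand side holds two molecules: an open-chain diene with C4, C9, C8 and C3 in a row, and carbon dioxide, made up of C6, O2 and the carbonyl oxygen. C4-C6 breaks and C3-O2 breaks. C4-C9 rises to a double bond, C8-C3 rises to a double bond and O2-C6 rises to a double bond, while C9-C8 drops to a single bond. The varied group sits on C9 on each side, directly on an atom whose bonds change: in the ring it stands on a carbon of the C9-C8 double bond, and in the diene on an inner carbon, next to C4 and C8.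

Neither the kind of energy nor the medium changes: each number is an electronic reaction energy in the gas phase; two reaction energies within 1.0 kcal/mol of each other are too close to call; otherwise the more negative one is named as the lower; reactants and products keep the structures optimised at B3LYP-D3(BJ)/def2-SVP, at whichever level their energy is computed; both reaction energies are defined alike: the difference between the separate, relaxed molecules of the two sides, with the left-hand side subtracted.

At B3LYP-D3(BJ)/def2-SVP the reaction energy of the methoxy member is -1.4 kcal/mol and that of the ethyl member 4.2 kcal/mol; the two differ by 5.6 kcal/mol, with the methoxy member the lower.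

Taken at ωB97M-V/def2-TZVP, the reaction energy is -3.0 kcal/mol in the methoxy member's case and 2.9 kcal/mol in the ethyl member's; the two differ by 5.9 kcal/mol, with the methoxy member the lower.

On paper, the ethyl member's reaction forwards and the methoxy member's backwards add up to an exchange, whose energy is the ethyl member's reaction energy less the methoxy member's.

Putting ωB97M-V/def2-TZVP in place of B3LYP-D3(BJ)/def2-SVP shifts the methoxy member's reaction energy by -1.6 kcal/mol and the ethyl member's by -1.3 kcal/mol; the difference between the two changes by 0.3 kcal/mol, from +5.6 kcal/mol to +5.9 kcal/mol.

For 387 pairs from 306 reactions of the class, the median sizes are 1.3 kcal/mol for the shift of a reaction energy and 0.4 kcal/mol for the change of a difference; in eight pairs out of ten the change stays at 1.2 kcal/mol or less; 285 pairs can be ranked at B3LYP-D3(BJ)/def2-SVP, and at ωB97M-V/def2-TZVP the ranking is unchanged in 254, reversed in none and lost, as too close, in 31; that count includes this pair.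

If the pair is a new one of this class, estimate the difference at ωB97M-V/def2-TZVP by the one at B3LYP-D3(BJ)/def2-SVP; eight times out of ten the two lie within 1.2 kcal/mol; of the 285 ranked pairs the ranking survives in 254; the 0.4 kcal/mol of a difference compares with 1.3 kcal/mol for a reaction energy on its own: at least double; whether either level is right in itself, these counts do not say.

This pair: a change of 0.3 kcal/mol in the difference, within the 1.2 kcal/mol that covers eight pairs in ten; the methoxy member stays the lower member, at B3LYP-D3(BJ)/def2-SVP and at ωB97M-V/def2-TZVP.

How often such an estimate holds was counted on some computed cases of the class; for further cases it may hold less often.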